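What can be read from the drawings alone? In `CC(=O)[C:3]#[N+:5][O-:6]` an acetyl group sits on C3, and O6 carries the formal negative charge. In `CO/[CH:8]=[CH:7]/C=O` a methoxy group sits on C8 and an aldehyde group on C7. In the product `CO[C@H:8]1[O:6][N:5]=[C:3](C(C)=O)[C@@H:7]1C=O` the bonds C3-C7 and O6-C8 are new bonds, and they belong to a ring of five atoms as drawn.

How high a climb would one expect from this? The forecaster reasoned that the acetyl group makes C3 the electrophilic end of its molecule. It reasoned that the methoxy group pushes electron density onto C7. The forecaster concluded that the partners are well paired in polarity, so that the barrier should be a low one. For the energy of the whole step, the forecaster argued that trading two pi bonds for two sigma bonds should release a great deal. It thought that some of this would be given back, since the conjugation between methoxy and aldehyde would be lost, and it mistakenly counted that of the acetyl group as lost too, though in the product that group stays conjugated with the C3-N5 double bond.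

Before any number, what convention applies? Here the level is ωB97M-V/def2-TZVP//B3LYP-D3(BJ)/def2-SVP in the gas phase and the energies are given in electronic energy, unless something else is named; a barrier is counted from the separated molecules. On those terms the saddle point stands at a barrier of 10.8 kcal/mol in electronic energy above the separated molecules at ωB97M-V/def2-TZVP//B3LYP-D3(BJ)/def2-SVP in the gas phase. On the height of the climb, the blind forecast of 10.0 kcal/mol for the barrier in electronic energy above the separated molecules at ωB97M-V/def2-TZVP//B3LYP-D3(BJ)/def2-SVP in the gas phase came out 0.8 kcal/mol too low, which counts as a hit. The blind forecast of -42.0 kcal/mol for the reaction energy in electronic energy between the separate, relaxed molecules of the two sides at ωB97M-V/def2-TZVP//B3LYP-D3(BJ)/def2-SVP in the gas phase came out 8.5 kcal/mol too high.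

What does the kind of energy do to this number? With vibrations counted at rest, going from electronic energy to electronic energy with zero-point energy at B3LYP-D3(BJ)/def2-SVP in the gas phase moves the barrier, counted from the separated molecules, by 0.6 kcal/mol, which counts as about the same. Next, going from electronic energy to enthalpy at B3LYP-D3(BJ)/def2-SVP in the gas phase moves the barrier, counted from the separated molecules, by 0.1 kcal/mol, which counts as about the same. The step to free energy is another matter: going from electronic energy to free energy (harmonic, 1 atm) at B3LYP-D3(BJ)/def2-SVP in the gas phase raises the barrier, counted from the separated molecules, by 14.1 kcal/mol. That leaves a barrier of 24.9 kcal/mol in free energy (harmonic, 1 atm) above the separated molecules at ωB97M-V/def2-TZVP//B3LYP-D3(BJ)/def2-SVP in the gas phase.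

How are the softest vibrations handled? In the treatment after Grimme each vibration's entropy lies between that of a harmonic oscillator and that of a free rotor, closer to the rotor the softer the vibration, while zero-point energy and enthalpy stay harmonic. Handled this way, the same saddle point has a barrier of 25.2 kcal/mol in free energy (low modes after Grimme, 1 atm) above the separated molecules at ωB97M-V/def2-TZVP//B3LYP-D3(BJ)/def2-SVP in the gas phase. With the other standard state it has a barrier of 23.3 kcal/mol in free energy (low modes after Grimme, 1 M) above the separated molecules at ωB97M-V/def2-TZVP//B3LYP-D3(BJ)/def2-SVP in the gas phase.

And what does the choice of level do on fixed geometries? Side by side, with the saddle point and the minima on both sides kept as optimised at B3LYP-D3(BJ)/def2-SVP, the barrier in electronic energy above the separated molecules in the gas phase comes to 5.6 kcal/mol at B3LYP-D3(BJ)/def2-SVP, 4.3 kcal/mol at B3LYP-D3(BJ)/6-31G(d), 9.4 kcal/mol at M06-2X/6-31G(d), 9.4 kcal/mol at PBE0-D3(BJ)/def2-TZVP and 10.8 kcal/mol at ωB97M-V/def2-TZVP.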